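`CCOC(=O)[N-:6]/[N+:8](C)=[N:5]/C.[CH:7]#[CH:4]>>CCOC(=O)[N:6]1[N:8](C)[N:5](C)[CH:7]=[CH:4]1`

`C/[N:5]=[N+:8](\C)[N-:6]c1ccc(F)cc1.[CH:7]#[CH:4]>>C[N:5]1[N:8](C)[N:6](c2ccc(F)cc2)[CH:4]=[CH:7]1`

Taken from left to right as drawn, each of the two reactions is a 1,3-dipolar cycloaddition of an azimine to an alkyne.

Both the ethoxycarbonyl member and the 4-fluorophenyl member have acetylene as one molecule on the left-hand side, and as the other a chain of three nitrogens, N5, N8 and N6, with a methyl group on N5 and another on N8. On the left-hand side, N5 is double-bonded to N8, N8 has a formal positive charge, N6 has a formal negative charge, and C7 and C4 are joined by a triple bond. The right-hand side of each reaction is a single neutral molecule, a five-membered ring running N6, N8, N5, C7, C4 and back to N6. Two bonds form, the same in both reactions: N5-C7 and N6-C4. No bond is lost: N5-N8 drops to a single bond, C7-C4 becomes a double bond, and the formal charges on N8 and N6 are gone. The one group that is changed sits on N6, an atom whose bonds change, on both sides of each reaction. In the ethoxycarbonyl member, N6 is bonded to the carbonyl carbon of the group. In the 4-fluorophenyl member, N6 is bonded to a carbon of the benzene ring, and the fluorine stands further off, on the ring carbon opposite that one.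

The reaction energies compared are electronic ones, for the gas phase; the same structures, those optimised at B3LYP-D3(BJ)/def2-SVP, are used at both levels; either member's reaction energy is a difference between the separate, relaxed molecules of the two sides: right-hand side less left-hand side; two reaction energies within 1.0 kcal/mol of each other are too close to call; otherwise the more negative one is named as the lower.

The reaction energies at M06-2X/def2-TZVP are -62.6 kcal/mol (the ethoxycarbonyl member) and -54.5 kcal/mol (the 4-fluorophenyl member): a difference of 8.1 kcal/mol, and the ethoxycarbonyl member lies lower.

At ωB97M-V/def2-TZVP the reaction energy of the ethoxycarbonyl member is -64.3 kcal/mol and that of the 4-fluorophenyl member -56.9 kcal/mol: the ethoxycarbonyl member is lower in reaction energy by 7.4 kcal/mol.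

Run the 4-fluorophenyl member's reaction forwards and the ethoxycarbonyl member's backwards, on paper: the energy of that exchange is the 4-fluorophenyl member's reaction energy less the ethoxycarbonyl member's.

As the level changes, the ethoxycarbonyl member's reaction energy shifts by -1.7 kcal/mol, the 4-fluorophenyl member's by -2.4 kcal/mol; the difference was +8.1 kcal/mol and becomes +7.4 kcal/mol: a change of 0.7 kcal/mol.

The count for this class covers 590 pairs built from 390 reactions: one reaction energy shifts by 2.8 kcal/mol and a pair's difference by 0.3 kcal/mol (median sizes); in eight pairs out of ten the difference changes by 0.7 kcal/mol at most; a lower member can be named at M06-2X/def2-TZVP in 488 pairs: at ωB97M-V/def2-TZVP the same member is lower in 459, the other in none, and the call is too close in 29; the pairs counted for the class include this pair.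

For a pair of the class that was not counted, the difference at ωB97M-V/def2-TZVP can be put equal to the one at M06-2X/def2-TZVP, a rule that is off by 0.7 kcal/mol or less eight times out of ten; of the 488 ranked pairs the ranking survives in 459; one reaction energy alone shifts by 2.8 kcal/mol in the median, at least double the 0.3 kcal/mol of a difference; the counts compare one setting with the other and give no verdict on either level.

Held against that rule, this pair's difference changes by 0.7 kcal/mol, within the rule's 0.7 kcal/mol; and the ethoxycarbonyl member keeps the lower reaction energy from M06-2X/def2-TZVP to ωB97M-V/def2-TZVP.

How often such an estimate holds was counted on some computed cases of the class; for further cases it may hold less often.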